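The bonds to be made and broken are read from the two sides of `CO[C:1](=[O:4])[CH-:3][N+:8]#[C:7]C1CCCC1>>CO[c:1]1[o:4][c:7](C2CCCC2)[n:8][cH:3]1`. As drawn, from left to right, this step is a ring closure of a C-acyl nitrile ylide to an oxazole. C7-O4 is the one new bond on the product side, and no bond between the labelled atoms is gone; the other changes lie in the multiplicity of bonds that persist. On the left stands one molecule, `CO[C:1](=[O:4])[CH-:3][N+:8]#[C:7]C1CCCC1`, a methyl ester. Its carbonyl carbon C1 bears the methoxy group, holds O4 by a double bond and is attached to C3. C3 carries one hydrogen and a formal negative charge, and it is joined to N8, which has a formal positive charge and a triple bond to C7. C7 bears the cyclopentyl group. On the right stands one molecule, `CO[c:1]1[cH:3][n:8][c:7](C2CCCC2)[o:4]1`, which has no formal charges. Its five-membered ring contains one oxygen and one nitrogen. C7-O4 closes this ring by joining the carbonyl oxygen to the carbon that bears the cyclopentyl group. In the drawn form of the product, with its alternating bonds, C1-O4 drops to a single bond and C3-C1 rises to a double bond. The triple bond C7-N8 is drawn there as a double bond. The class is one in which one molecule becomes another; both reaction energies are taken between the reactant and the product, each at its lowest located minimum, the reactant side's energy being taken off the product side's; energies, geometries and harmonic frequencies alike come from B3LYP-D3(BJ)/def2-SVP, gas phase. The electronic reaction energy of this step, -20.0 kcal/mol, becomes -18.1 kcal/mol with zero-point energy: the correction amounts to +1.9 kcal/mol. With the count of molecules unchanged no vibration is won from free motion or lost to it; each vibration holds zero-point energy even at absolute zero, and the correction comes from how stiff the vibrations are on either side. Leaving the class aside and counting all 17,607 computed steps in which one molecule becomes another, none larger than 26 non-hydrogen atoms, the median of the corrections is 0.0 kcal/mol and four in five fall between -0.9 kcal/mol and +1.9 kcal/mol; for any such step of a class not counted here the rule by the count of molecules lets the electronic reaction energy stand as the estimate; margin 1.9 kcal/mol. +2.2 kcal/mol is the median correction of 54 counted steps of this one class; four in five of them lie from +1.8 kcal/mol to +2.5 kcal/mol; this step lies inside that range. For a further step of the class: add 2.2 kcal/mol to its electronic reaction energy to obtain the one with zero-point energy; margin 0.4 kcal/mol, and at least four in five of the counted corrections lie that near the median; such a margin covers the correction alone and says nothing of how accurate either reaction energy is. Here the rule by the count of molecules leaves -20.0 kcal/mol as it stands, and the calculation gives -18.1 kcal/mol: a gap of 1.9 kcal/mol, inside that rule's margin of 1.9 kcal/mol. The class's rule, worked likewise: -20.0 kcal/mol plus 2.2 kcal/mol gives -17.8 kcal/mol, and that lies 0.3 kcal/mol from the computed -18.1 kcal/mol, inside the class's margin of 0.4 kcal/mol; here the class's rule comes nearer. On the same geometries the more reliable ωB97M-V/def2-TZVP gives this step an electronic reaction energy of -28.1 kcal/mol.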